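In `C=C[C:4]#[N+:7][O-:8].C1COC([C:5]#[N:9])O1>>C=C[c:4]1[n:7][o:8][c:5](C2OCCO2)[n:9]1`, a vinyl group sits on C4 and a dioxolane ring sits on C5. As drawn, from left to right, this step is a 1,3-dipolar cycloaddition of a nitrile oxide to a nitrile. The nitrile oxide `C=C[C:4]#[N+:7][O-:8]` is an open chain of five heavy atoms: a terminal carbon-carbon double bond, then C4, then N7, then O8. C4 is joined to N7 by a triple bond, N7 carries a formal positive charge, and O8, bonded to N7 alone, carries a formal negative charge. The vinyl group stands directly on the carbon end of this three-atom unit. The nitrile `C1COC([C:5]#[N:9])O1` is a saturated ring of five atoms, three carbons and two oxygens, and it carries no formal charge. The ring carbon between the two oxygens bears one hydrogen and the cyano group, in which C5 is joined to N9 by a triple bond. N9 is the end of that group and has no other neighbour. C5 has that ring carbon as its one substituent.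

Two bonds form, each between the two molecules. C4-N9 joins the carbon end of the nitrile oxide to the nitrogen of the cyano group. O8-C5 joins the oxygen end of the nitrile oxide to the cyano carbon. C4-N7 drops to a double bond. N9-C5 drops to a double bond. At the saddle point the reacting atoms form a ring of five atoms. The vinyl double bond and the dioxolane ring take no part: every bond in them is drawn the same on both sides. The product `C=C[c:4]1[n:7][o:8][c:5](C2OCCO2)[n:9]1` has a new five-membered ring of C4, N7, O8, C5 and N9, and the formal charges of N7 and O8 are gone. In it C4 bears the vinyl group, C5 bears the dioxolane ring, and N7, O8 and N9 bear nothing beyond their ring neighbours.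

Both barriers count from the separated molecules, at B3LYP-D3(BJ)/def2-SVP, with geometries and harmonic frequencies of that level, as ideal gases at 298.15 K and 1 atm each; in this class two molecules meet at the saddle point. Added here are the changes in zero-point energy and thermal enthalpy and the entropy term, which is minus the temperature times the change in entropy. 8.1 kcal/mol in electronic energy, 20.8 kcal/mol in free energy: a correction of +12.7 kcal/mol. The entropy term alone comes to +12.3 kcal/mol: at the saddle point two molecules move as one unit, and free motion has turned into vibration. Over 56 counted reactions of the class: a median of +12.7 kcal/mol, +11.7 kcal/mol to +13.6 kcal/mol for four in five; here it lies inside that range. For a further reaction of the class: its electronic barrier plus 12.7 kcal/mol, margin 1.0 kcal/mol: enough in at least four of five counted reactions. Here: 20.8 kcal/mol by the sum, 20.8 kcal/mol by the calculation: 0.0 kcal/mol apart, inside the margin.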